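The reactant `C[CH:7]1[O:2][C:8](=O)N[CH:6]1O` is a five-membered ring that holds O2, C8, a nitrogen atom, C6 and C7. C8 is a carbonyl carbon, bonded within the ring to O2 on one side and to the nitrogen on the other. C6 carries a hydroxyl group and sits between the nitrogen and C7. C7 carries a methyl group and is bonded to O2. The products are `O=[C:8]1N[CH:6]1O`, a three-membered ring of C8, nitrogen and C6, and the aldehyde `C[CH:7]=[O:2]`.

Reading from one side of the equation to the other, three bonds change as drawn. C6-C7 breaks and C8-O2 breaks, which frees the C7 and O2 pair with its methyl group. C6-C8 forms, and this new bond closes the three-membered ring. In the released fragment, C7-O2 rises to a double bond. At the saddle point the reacting atoms C6, C7, O2 and C8 form a ring of four atoms.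

How high is the barrier for such an exchange of bonds, and how much does the number move when the level is changed? A convention comes before any energy: barriers are counted from the minimum at the reactant end of the path; unless something else is named they are given in electronic energy, in the gas phase, at B3LYP-D3(BJ)/def2-SVP. For the geometry's own level the calculation gives a barrier of 109.9 kcal/mol in electronic energy above the minimum at the reactant end of the path at B3LYP-D3(BJ)/def2-SVP in the gas phase. The products lie at a reaction energy of 62.4 kcal/mol in electronic energy between the minima at the two ends of the path at B3LYP-D3(BJ)/def2-SVP in the gas phase.

What does the same functional give once the dispersion term is left out? The single points yield a barrier of 110.1 kcal/mol in electronic energy above the minimum at the reactant end of the path at B3LYP/def2-SVP//B3LYP-D3(BJ)/def2-SVP in the gas phase, with a reaction energy of 60.6 kcal/mol in electronic energy between the minima at the two ends of the path at B3LYP/def2-SVP//B3LYP-D3(BJ)/def2-SVP in the gas phase. As for the correction itself, at B3LYP-D3(BJ)/def2-SVP, in electronic energy, the D3(BJ) dispersion term moves the barrier, counted from the minimum at the reactant end of the path, by 0.2 kcal/mol, which counts as about the same.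

The remaining level changes both functional and basis set. Here the calculation gives a barrier of 113.5 kcal/mol in electronic energy above the minimum at the reactant end of the path at ωB97M-V/def2-TZVP//B3LYP-D3(BJ)/def2-SVP in the gas phase, accompanied by a reaction energy of 63.8 kcal/mol in electronic energy between the minima at the two ends of the path at ωB97M-V/def2-TZVP//B3LYP-D3(BJ)/def2-SVP in the gas phase. For this saddle point, going from B3LYP-D3(BJ)/def2-SVP to ωB97M-V/def2-TZVP//B3LYP-D3(BJ)/def2-SVP, in electronic energy in the gas phase, raises the barrier, counted from the minimum at the reactant end of the path, by 3.6 kcal/mol.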